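I start from the drawing: `N#CC[C:8]#[N+:3][S-:7].CC[C:5](C=O)=[CH2:6]>>CC[C@:5]1(C=O)[S:7][N:3]=[C:8](CC#N)[CH2:6]1`. C8 carries a cyanomethyl group and is drawn triple to N3. N3 carries a positive charge and is tied to S7, which carries a negative one. In the other partner C5 bears an ethyl group and a formyl group. C6 is a bare methylene end. C8-C6 forms. S7-C5 forms. C6-C5 drops to a single bond, and C8-N3 drops to a double bond. The product holds a five-membered ring of one sulfur, one nitrogen and three carbons.

The step drawn here, read from left to right, is a 1,3-dipolar cycloaddition of a nitrile sulfide to an alkene.

Now, how hard should this be? The forecaster reasoned that the sulfur end of the dipole was electron-rich. It expected the filled orbital of the dipole to meet the empty orbital of the alkene with its formyl group. The forecaster thought that the cyanomethyl group would slow things slightly. It expected the new quaternary centre at C5 to cost some energy. The forecaster judged the dipole highly reactive, with a small frontier gap. The barrier should be low on those grounds. For the energy released, the forecaster reasoned that two pi bonds would become two sigma bonds. It expected the loss of an unstable dipole to make the step strongly exothermic.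

I need my terms before any energy: unless something else is named, an energy here is an electronic energy at ωB97M-V/def2-TZVP on geometries from B3LYP-D3(BJ)/def2-SVP in the gas phase, and a barrier is counted from the separated molecules. For the climb the calculation finds a barrier in electronic energy above the separated molecules at ωB97M-V/def2-TZVP//B3LYP-D3(BJ)/def2-SVP in the gas phase that comes to 4.7 kcal/mol. On that height, the blind forecast of 11.0 kcal/mol for the barrier in electronic energy above the separated molecules at ωB97M-V/def2-TZVP//B3LYP-D3(BJ)/def2-SVP in the gas phase lies 6.3 kcal/mol over the calculated value.

I go through the kinds of energy one at a time. With zero-point energy I get a barrier in electronic energy with zero-point energy above the separated molecules at ωB97M-V/def2-TZVP//B3LYP-D3(BJ)/def2-SVP in the gas phase that comes to 5.5 kcal/mol. The enthalpy of activation is the heat content of the transition state minus that of the starting molecules. For enthalpy I write down a barrier in enthalpy above the separated molecules at ωB97M-V/def2-TZVP//B3LYP-D3(BJ)/def2-SVP in the gas phase that comes to 5.2 kcal/mol. Free energy is the next kind, and the harmonic treatment brings a barrier in free energy (harmonic, 1 atm) above the separated molecules at ωB97M-V/def2-TZVP//B3LYP-D3(BJ)/def2-SVP in the gas phase that comes to 17.7 kcal/mol. With Grimme's treatment of the low modes I reach a barrier in free energy (low modes after Grimme, 1 atm) above the separated molecules at ωB97M-V/def2-TZVP//B3LYP-D3(BJ)/def2-SVP in the gas phase that comes to 18.7 kcal/mol. The standard state comes next, and I take a barrier in free energy (low modes after Grimme, 1 M) above the separated molecules at ωB97M-V/def2-TZVP//B3LYP-D3(BJ)/def2-SVP in the gas phase that comes to 16.8 kcal/mol. The harmonic route at that state has a barrier in free energy (harmonic, 1 M) above the separated molecules at ωB97M-V/def2-TZVP//B3LYP-D3(BJ)/def2-SVP in the gas phase that comes to 15.8 kcal/mol.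

Where do I count from? So far I have counted from the separated molecules. A second starting point brings a barrier in electronic energy above the complex of the two partners at ωB97M-V/def2-TZVP//B3LYP-D3(BJ)/def2-SVP in the gas phase that comes to 11.9 kcal/mol. The same zero also serves for a barrier in free energy (low modes after Grimme, 1 atm) above the complex of the two partners at ωB97M-V/def2-TZVP//B3LYP-D3(BJ)/def2-SVP in the gas phase that comes to 13.0 kcal/mol.

Now I turn to where the step leads. The path ends with a reaction energy of -50.2 kcal/mol in electronic energy between the minima at the two ends of the path at ωB97M-V/def2-TZVP//B3LYP-D3(BJ)/def2-SVP in the gas phase. The smaller basis gives a reaction energy of -40.2 kcal/mol in electronic energy between the minima at the two ends of the path at B3LYP-D3(BJ)/def2-SVP in the gas phase. The two sides show a reaction energy of -57.4 kcal/mol in electronic energy between the separate, relaxed molecules of the two sides at ωB97M-V/def2-TZVP//B3LYP-D3(BJ)/def2-SVP in the gas phase. The blind forecast of -48.0 kcal/mol for the reaction energy in electronic energy between the separate, relaxed molecules of the two sides at ωB97M-V/def2-TZVP//B3LYP-D3(BJ)/def2-SVP in the gas phase lies 9.4 kcal/mol over the calculated value.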